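Both members are drawn on one skeleton. In `C[C:3](=O)[N:2](N)[C:7](O)=[O:9]` and in `C[C:3](=O)[N:2](N)[C:7](C)=[O:9]` the nitrogen N2 carries an amino group and two acyl carbons, C3 and C7. C3 is the carbon of an acetyl group. C7 bears the carbonyl oxygen O9 and the one group that varies, a hydroxy group in one member and a methyl group in the other.

What has to happen? The acetyl carbon moves from nitrogen to oxygen: C3-O9 forms and N2-C3 breaks. N2-C7 rises to a double bond and C7-O9 drops to a single bond. The hydroxy member gives `C[C:3](=O)[O:9]/[C:7](O)=[N:2]/N`, the methyl member `C[C:3](=O)[O:9]/[C:7](C)=[N:2]/N`. The reacting atoms N2, C3, O9 and C7 form a ring of four atoms at the transition state.

Where does the varied group sit? It stands on C7, an atom that neither gains nor gives up a neighbour but is joined to both N2 and O9.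

What would one expect from the structures alone? The forecaster reasoned that a hydroxy group would feed its lone pair into C7 and would make O9 a better nucleophile toward C3. It reasoned that the same donation would steady the positive character developing at C7 and N2. The forecaster thought that a methyl group could offer only weak help of this kind. The forecaster judged the opposing effects of the hydroxy group, its inductive pull and its competition with N2 for C7, to be the weaker ones. It expected the hydroxy member to have the lower barrier, by a moderate margin.

A word on conventions: unless something else is named, an energy here is an electronic energy at ωB97M-V/def2-TZVP on geometries from B3LYP-D3(BJ)/def2-SVP in the gas phase, and a barrier is counted from the minimum at the reactant end of the path. On the order of the two barriers, the blind forecast that the hydroxy member would have the lower barrier does not hold: the barrier in electronic energy above the minimum at the reactant end of the path at ωB97M-V/def2-TZVP//B3LYP-D3(BJ)/def2-SVP in the gas phase for the hydroxy member, 44.5 kcal/mol, is higher than that for the methyl member, 38.8 kcal/mol. As for the size of the gap, the blind forecast of 4.0 kcal/mol for the gap by which the hydroxy member would lie below the other, both barriers taken in electronic energy above the minimum at the reactant end of the path at ωB97M-V/def2-TZVP//B3LYP-D3(BJ)/def2-SVP in the gas phase, came out 9.7 kcal/mol too large. In the calculation, the barrier in electronic energy above the minimum at the reactant end of the path at ωB97M-V/def2-TZVP//B3LYP-D3(BJ)/def2-SVP in the gas phase of the hydroxy member lies 5.7 kcal/mol above that of the methyl member.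

How long are the two bonds of the migrating carbon at the saddle point? For the forming bond, C3-O9 at the transition state of the methyl member, 1.77 Å, is shorter than that bond at the transition state of the hydroxy member, 1.82 Å. For the breaking bond, N2-C3 at the transition state of the methyl member, 1.91 Å, is shorter than that bond at the transition state of the hydroxy member, 1.95 Å. On the position along the path, the transition state is central in both members.

Where does each step end? The computed end points show that the reaction energy in electronic energy between the minima at the two ends of the path at ωB97M-V/def2-TZVP//B3LYP-D3(BJ)/def2-SVP in the gas phase for the methyl member, 19.3 kcal/mol, is lower than that for the hydroxy member, 25.3 kcal/mol.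

What charge sits on the reacting atoms? Here by bond order is meant the Wiberg bond order in the IAO basis, by charge the IAO charge, at B3LYP-D3(BJ)/def2-SVP. Among the ring atoms, the two members are about the same in the charge on C3 and the charge on O9, all at the transition state. At the nitrogen, the charge on N2 at the transition state of the hydroxy member, -0.33 e, is more negative than that at the transition state of the methyl member, -0.23 e.

Does the charge on N2 go along with the barrier here? In this pair the lower barrier in electronic energy above the minimum at the reactant end of the path at ωB97M-V/def2-TZVP//B3LYP-D3(BJ)/def2-SVP in the gas phase goes with the less negative charge on N2 at the transition state.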